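In `FC(F)(F)/[C:8](=[CH:7]/[C:3](c1ccccn1)=[O:2])[O:9][SiH3:5]>>FC(F)(F)[C:8](/[CH:7]=[C:3](/c1ccccn1)[O:2][SiH3:5])=[O:9]`, the bond to be made is O2-Si5 and the bond to be broken is O9-Si5. As drawn, from left to right, this step is a 1,5-shift of a silyl group between the two oxygens of a silyl enol ether of a 1,3-dicarbonyl compound. In the reactant, Si5 is the silicon of a silyl group that carries three hydrogens, and its one link to the organic frame runs to O9. O9 has two neighbours, Si5 and C8. C8 carries the trifluoromethyl group and is joined to C7 by a double bond. C7 bears one hydrogen and is joined to C3 by a single bond. C3 is a carbonyl carbon: it holds O2 by a double bond and carries a six-membered pyridine ring, attached through the ring carbon next to the ring nitrogen. O2 has C3 as its sole neighbour. The chain O2, C3, C7, C8, O9 therefore links the two oxygens through three carbons, with the silyl group at the O9 end. Four bonds of this chain change their order as drawn: C3-C7 rises to a double bond, C8-O9 rises to a double bond, O2-C3 drops to a single bond and C7-C8 drops to a single bond. No carbon-carbon bond forms or breaks, and the trifluoromethyl group, the pyridine ring and the hydrogen on C7 stay on the carbons that carried them. The product, `[O:9]=[C:8](/[CH:7]=[C:3](\[O:2][SiH3:5])c1ccccn1)C(F)(F)F`, has the silyl group on O2, and C3 now bears that silylated oxygen and the pyridine ring. C8 is now the carbonyl carbon, bearing O9 and the trifluoromethyl group. Counted from the reactant at its lowest located minimum: electronic energies, gas phase, geometries from B3LYP-D3(BJ)/def2-SVP throughout. This step's barrier reads 8.3 kcal/mol at M06-2X/def2-TZVP and 7.2 kcal/mol at ωB97M-V/def2-TZVP, a move by -1.1 kcal/mol. In its class, 100 steps computed alike, the same change comes to -1.3 kcal/mol in the median and to between -1.8 kcal/mol and -0.6 kcal/mol in eight of ten: this step lies inside that span. For a next step of this class computed alike: add the class's median to the barrier at M06-2X/def2-TZVP and allow for 0.7 kcal/mol: in eight of ten or more of these steps the sum lay that near the barrier at ωB97M-V/def2-TZVP. For this step too the sum came within the allowance: 7.0 kcal/mol, 0.2 kcal/mol from its barrier at ωB97M-V/def2-TZVP; taken as it is, the barrier at M06-2X/def2-TZVP misses that at ωB97M-V/def2-TZVP by 1.1 kcal/mol; this step is one of the 100 steps counted.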